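`FC(F)(F)[C:2]([O:8][C@H:3](Cc1ccccc1)[CH:4]=[CH2:5])=[NH:9]`

A trifluoromethyl group sits on C2, which also carries O8 by a single bond and the nitrogen N9 by a double bond; N9 bears one hydrogen. O8 leads on to C3, a stereocentre as drawn, and C3 carries one hydrogen, a benzyl group and the vinyl group C4=C5, whose end C5 is a methylene carbon. Neither molecule carries a formal charge. The step is drawn as `FC(F)(F)[C:2]([O:8][C@H:3](Cc1ccccc1)[CH:4]=[CH2:5])=[NH:9]>>FC(F)(F)[C:2](=[O:8])[NH:9][CH2:5]/[CH:4]=[CH:3]/Cc1ccccc1`.

The step drawn here, read from left to right, is a [3,3]-sigmatropic rearrangement of an allylic imidate to an amide (the Overman type).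

Which bonds change? N9-C5 forms, joining the nitrogen to the methylene end of the vinyl group, and O8-C3 breaks, parting the oxygen from the carbon that carries the benzyl group. Around the two ends of the chain, C2-O8 rises to a double bond and N9-C2 drops to a single bond, while C3-C4 rises to a double bond and C4-C5 drops to a single bond.

What is new in the product? C2 is now an amide carbonyl carbon, and N9 is an amide nitrogen bearing C5 as a methylene group. C3 has ceased to be a stereocentre: it is an alkene carbon bearing the benzyl group, and the new alkene is drawn trans.

What shape do the reacting atoms take on the way? At the saddle point N9, C2, O8, C3, C4 and C5 form a ring of six atoms, and that ring is a chair: the atoms lie roughly as in the chair form of cyclohexane, not as in its boat form.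

Geometries from B3LYP-D3(BJ)/def2-SVP; on them electronic energies in the gas phase, barriers from the reactant at its lowest located minimum. Between B3LYP/def2-SVP and B3LYP-D3(BJ)/def2-SVP this step's barrier moves by +0.1 kcal/mol: from 31.9 kcal/mol to 32.0 kcal/mol. Its class, 211 steps computed alike, has a median of -3.6 kcal/mol for that change, with eight of ten from -6.0 kcal/mol to -2.0 kcal/mol: this step lies over the upper end of that span. Take the barrier at B3LYP/def2-SVP of a next step computed alike and add the median of its class; the barrier at B3LYP-D3(BJ)/def2-SVP should lie within 2.4 kcal/mol of that: eight of ten or more of the counted steps lay inside. 0.1 kcal/mol is this step's miss with nothing added, 3.7 kcal/mol its miss with the median added (31.9 kcal/mol gives 28.3 kcal/mol, against 32.0 kcal/mol at B3LYP-D3(BJ)/def2-SVP); the second is outside the allowance; for this one step adding the median widens the miss. This step is one of the 211 steps counted.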